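Read as drawn, `[CH:2]#[N+:9][CH2-:7].C[C:6]([N+](=O)[O-])=[CH2:5]>>C[C@:6]1([N+](=O)[O-])[CH:2]=[N:9][CH2:7][CH2:5]1` has a nitro group and a methyl group on C6 of the alkene, and two hydrogens on its other alkene carbon, C5. The step drawn here, read from left to right, is a 1,3-dipolar cycloaddition of a nitrile ylide to an alkene. In the ylide, C2 carries one hydrogen and is triple-bonded to N9, which bears the formal positive charge; N9 is also bonded to C7, a methylene end with the formal negative charge. The product is a five-membered ring with one nitrogen in it. Two bonds form: C2-C6 joins the carbon end of the ylide to the nitro-bearing carbon, and C7-C5 is the new bond between the two methylene carbons. C6-C5 drops to a single bond, and C2 and N9 are joined by a double bond on the product side. No pair of bonded atoms comes apart. The formal charges on N9 and C7 are gone. C6 now carries the nitro group, the methyl group, C2 and C5, and is drawn with a defined configuration. The geometries come from B3LYP-D3(BJ)/def2-SVP and stay the same at both levels; a reaction energy is the difference between the separate, relaxed molecules of the two sides; electronic energies in the gas phase are used throughout. This step's reaction energy reads -69.9 kcal/mol at B3LYP-D3(BJ)/def2-SVP and -75.9 kcal/mol at ωB97M-V/def2-TZVP: the reaction energy shifts by -6.0 kcal/mol. Over 262 counted steps of this class, the shift has its median at -6.6 kcal/mol; -7.9 kcal/mol to -5.8 kcal/mol holds eight of ten; this step is among those counted and lies inside that span. On a further step of the class, its reaction energy at B3LYP-D3(BJ)/def2-SVP less 6.6 kcal/mol stands for the one at ωB97M-V/def2-TZVP, usually to within 1.3 kcal/mol, that span's farthest reach from its median; that margin is on the change of level alone. Applied to this step, the rule turns -69.9 kcal/mol into -76.5 kcal/mol (less 6.6 kcal/mol); the value computed at ωB97M-V/def2-TZVP is -75.9 kcal/mol; the difference, 0.6 kcal/mol, is inside the margin.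

How often such an estimate holds was counted on some computed cases of the class; for further cases it may hold less often.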